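Both reactions use the same alkyne, `C#CCC(=O)OC`, with its methyl ester one carbon away from the triple bond, and both add an azide across that triple bond. Drawn for the cyanomethyl member, the reaction is `N#CC[N:8]=[N+:1]=[N-:5].COC(=O)C[C:4]#[CH:3]>>COC(=O)C[c:4]1[n:8](CC#N)[n:1][n:5][cH:3]1`. N8, the azide nitrogen that carries the substituent, bonds to C4, the inner alkyne carbon, and N5, at the other end of the azide, bonds to the terminal carbon C3. Two bonds form, N8-C4 and N5-C3, and a five-membered ring closes with N1 as its third nitrogen. The ester side chain stays on C4, next to the substituted ring nitrogen.

One thing differs: the group on N8. In one azide, `N#CC[N:8]=[N+:1]=[N-:5]`, it is cyanomethyl, with the cyano group one carbon away from N8. In the other, `CCN=[N+]=[N-]`, it is ethyl. Either group sits directly on an atom that gains a bond in this step.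

What does this swap do to the barrier? Does the bond at N8 look different at the transition state from the bond at the other end of the azide? Does the end of the step shift?

Unless something else is named, barriers are counted from the separated molecules and given in electronic energy, in the gas phase, at ωB97M-V/def2-TZVP//B3LYP-D3(BJ)/def2-SVP. On that footing, from the cyanomethyl member to the ethyl member the barrier in electronic energy above the separated molecules at ωB97M-V/def2-TZVP//B3LYP-D3(BJ)/def2-SVP in the gas phase goes up by 1.7 kcal/mol, from 15.7 kcal/mol to 17.4 kcal/mol.

Now the two transition states. The bond orders are of Wiberg's kind, in the IAO basis, at B3LYP-D3(BJ)/def2-SVP. Start at the changed end, with N8-C4 set against its partner bond N5-C3: N8-C4 at the transition state of the cyanomethyl member, 2.25 Å, is longer than N5-C3, 2.12 Å. For the same pair of bonds in the ethyl azide, N5-C3 at the transition state of the ethyl member, 2.13 Å, is shorter than N8-C4, 2.22 Å. How far has each bond come there? At the transition state of the ethyl member, N5-C3 and N8-C4 are about equally far along.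

Setting the two members side by side, the two members are about the same in the N8-C4 distance, the N5-C3 distance, the mean share of their change in bond order that the two forming bonds have made and the synchronicity, all at the transition state. And where do they stand on the path? The transition state is early in both members.

The step ends at the ring products, `COC(=O)Cc1cnnn1CC#N` and `CCn1nncc1CC(=O)OC`. For these two, the reaction energy in electronic energy between the separate, relaxed molecules of the two sides at ωB97M-V/def2-TZVP//B3LYP-D3(BJ)/def2-SVP in the gas phase for the ethyl member, -77.1 kcal/mol, is higher than that for the cyanomethyl member, -78.2 kcal/mol.

For a second reading of the two barriers, the barrier in electronic energy above the separated molecules at B3LYP-D3(BJ)/def2-SVP in the gas phase for the ethyl member, 10.9 kcal/mol, is higher than that for the cyanomethyl member, 8.7 kcal/mol.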